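The forecaster thought first of the ring in this drawing: `CC(=O)c1ccc([C@H:4]2[CH:7]=[CH:2][CH2:3][C:1](=O)[O:8]2)cc1>>CC(=O)c1ccc(/[CH:4]=[CH:7]/[CH:2]=[CH2:3])cc1.O=[C:1]=[O:8]`. On the left, a six-membered ring runs through C4, C7, C2, C3, C1 and O8. C1 carries a carbonyl oxygen as well as O8, so the ring is a lactone. C7 and C2 share the ring's double bond, C3 is a methylene group, and C4 bears a hydrogen and a phenyl ring with an acetyl group opposite the point of attachment. On the right, the ring is gone: the same aryl group sits at the end of a four-carbon chain with two double bonds, and C1 and O8 have left as carbon dioxide. Reading the drawing atom by atom, C3-C1 breaks and C4-O8 breaks. C3-C2 rises to a double bond, C7-C4 rises to a double bond, O8-C1 rises to a double bond, and C2-C7 drops to a single bond. The step drawn here, read from left to right, is a retro-hetero-Diels-Alder loss of carbon dioxide from a 3,6-dihydro-2-pyranone to a diene.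

The forecaster judged that a ring like this would give up carbon dioxide only with difficulty. It reasoned that C3-C1 and C4-O8 would both break in a single event. It thought that the aryl ring on C4 would make C4-O8 a benzylic bond. It expected that bond to stretch further than C3-C1 because delocalization into the aryl ring should assist its cleavage. The forecaster argued that the acetyl group would work slightly against positive charge at C4. It concluded that the aryl substituent would lower the barrier by a small amount next to an unsubstituted lactone. It pictured a transition state with both ring bonds stretched, carbon dioxide still bent and the diene only partly formed. Such a structure should sit midway along the path. Each remaining guess would be a single figure: one for the barrier and one for each of the two ring bonds.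

How high is the climb? What follows is electronic energy at ωB97M-V/def2-TZVP on geometries from B3LYP-D3(BJ)/def2-SVP in the gas phase wherever nothing else is named, with each barrier counted from the reactant at its lowest located minimum. Between the two sides of the drawing the calculation places a reaction energy in electronic energy between the separate, relaxed molecules of the two sides at ωB97M-V/def2-TZVP//B3LYP-D3(BJ)/def2-SVP in the gas phase that comes to -2.0 kcal/mol. Solvent enters next. Going from the gas phase to a conductor-like polarizable continuum model of toluene at B3LYP-D3(BJ)/def2-SVP, in electronic energy, lowers the barrier, counted from the reactant at its lowest located minimum, by 2.0 kcal/mol. Going from the gas phase to a conductor-like polarizable continuum model of acetonitrile at B3LYP-D3(BJ)/def2-SVP, in electronic energy, lowers the barrier, counted from the reactant at its lowest located minimum, by 3.9 kcal/mol. Now the choice of method. With the saddle point and the minima on both sides kept as optimised at B3LYP-D3(BJ)/def2-SVP, the barrier in electronic energy above the reactant at its lowest located minimum in the gas phase comes to 31.5 kcal/mol at B3LYP-D3(BJ)/def2-SVP, 30.4 kcal/mol at B3LYP-D3(BJ)/6-31G(d), 28.2 kcal/mol at B3LYP-D3(BJ)/def2-TZVP, 37.1 kcal/mol at PBE0-D3(BJ)/def2-SVP and 38.7 kcal/mol at ωB97M-V/def2-TZVP. The blind forecast of 37.0 kcal/mol for the barrier in electronic energy above the reactant at its lowest located minimum at ωB97M-V/def2-TZVP//B3LYP-D3(BJ)/def2-SVP in the gas phase was 1.7 kcal/mol too low, which counts as a hit.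

Now the geometry of the two ring bonds. The starting lactone has C3-C1 measuring 1.52 Å at the reactant end of the path and C4-O8 measuring 1.43 Å. Moving along the path, the calculation finds C3-C1 measuring 1.72 Å at the transition state. The forecast of 2.15 Å for C3-C1 was 0.43 Å too long. The same transition state has C4-O8 measuring 2.22 Å. The forecast of 2.35 Å for C4-O8 was 0.13 Å too long, which counts as a hit.

Now the bonding inside the transition state. The bond orders are of Wiberg's kind, in the IAO basis and the charges are IAO charges, at B3LYP-D3(BJ)/def2-SVP. The two ring bonds show C3-C1 with a bond order of 0.67 at the transition state and C4-O8 with a bond order of 0.26. On the diene side the transition state has C3-C2 with a bond order of 1.24 and C7-C4 with a bond order of 1.37, with C2-C7 with a bond order of 1.50 between them. On the carbon dioxide side stands O8-C1 with a bond order of 1.48. For the oxygen of the breaking carbon-oxygen bond the calculation assigns a charge of -0.33 e on O8 at the reactant end of the path, then a charge of -0.46 e on O8 at the transition state. For the carbon at the other end of that bond it assigns a charge of 0.09 e on C4 at the reactant end of the path, then a charge of 0.04 e on C4 at the transition state. Along the path the bonds change in one stage, and along the path C3-C1 lags behind C4-O8. How far has each ring bond come? C3-C1 stands at 31% of its change in bond order at the transition state, and C4-O8 stands at 72% of its change in bond order. On average the two breaking bonds stand at 51% of their change in bond order, with a synchronicity of 0.60 at the transition state. The blind forecast that the transition state would be central holds: the transition state is central.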